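`CO[c:8]1[cH:4][cH:1][cH:3]c(=O)[o:7]1.CO[C:10]#[C:9]C`

A methoxy group sits on C8 of the ring of `CO[c:8]1[cH:4][cH:1][cH:3]c(=O)[o:7]1`, next to the ring oxygen O7, and the ring's carbonyl carbon stands next to C3, which bears a hydrogen. In `CO[C:10]#[C:9]C` the triple bond C10-C9 has a methoxy group on C10 and a methyl group on C9. The product side is the single molecule `CO[C@@:8]12[CH:4]=[CH:1][C@@H:3](C(=O)[O:7]1)[C:10](OC)=[C:9]2C`. The step drawn here, read from left to right, is a Diels-Alder reaction of a 2-pyrone with an alkyne. Two bonds are new on the product side: C3-C10 and C8-C9. The methoxy-bearing alkyne carbon C10 is thus joined to the ring carbon next to the carbonyl carbon, and the methyl-bearing C9 is joined to the ring carbon that bears the other methoxy group and O7. No bond breaks as drawn. C10-C9 is triple on the left and double on the right. In the former pyrone ring, C1-C4 rises to a double bond, and C3-C1 and C4-C8 each drop to a single bond. C8 and C3 become the two bridgeheads of a bicyclic skeleton, linked by three two-atom bridges: C4 and C1, C10 and C9, and the carbonyl carbon with O7. The level is B3LYP-D3(BJ)/def2-SVP in the gas phase, for geometries and harmonic frequencies too; in this class two molecules become one; both reaction energies are taken between the separate, relaxed molecules of the two sides, the reactant side's energy being taken off the product side's. This step's reaction energy is -36.8 kcal/mol in electronic energy and -33.3 kcal/mol with zero-point energy: a correction of +3.5 kcal/mol. Zero-point energy is what vibrations hold even at absolute zero; where two molecules join, part of their translation and rotation turns into new vibrations, which add to the product side's zero-point energy. For the 22,029 computed steps of whatever class in which two molecules become one, the largest with 28 non-hydrogen atoms, the corrections centre on a median of +4.5 kcal/mol, with four in five between +3.4 kcal/mol and +5.6 kcal/mol; for a similar step of a class not counted here: add 4.5 kcal/mol to its electronic reaction energy; margin 1.1 kcal/mol. That count is mostly of cycloadditions, though, and a whole class of any kind can lie outside its margin. +4.1 kcal/mol is the median correction of 389 counted steps of this one class; four in five of them lie from +3.7 kcal/mol to +4.6 kcal/mol; the step told here stands under that range. For a further step of the class: add 4.1 kcal/mol to its electronic reaction energy to obtain the one with zero-point energy; margin 0.5 kcal/mol (how far that range reaches from its median); the two margins come from how far the corrections scatter; the error of the level itself is in neither. On this step, by the count of molecules alone, -36.8 kcal/mol plus 4.5 kcal/mol gives -32.3 kcal/mol, 1.0 kcal/mol from the computed -33.3 kcal/mol: inside the count's margin of 1.1 kcal/mol. Worked with the class's median, -36.8 kcal/mol plus 4.1 kcal/mol comes to -32.7 kcal/mol, 0.6 kcal/mol from the computed -33.3 kcal/mol, outside the class's margin of 0.5 kcal/mol; on this step the class's rule is the closer of the two.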